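`COC(=O)c1ccc(-c2cc[c:1]([N+:9]#[C-:7])cc2)cc1`

Two bonds are at stake, C1-C7 and C1-N9, in the step `COC(=O)c1ccc(-c2cc[c:1]([N+:9]#[C-:7])cc2)cc1>>COC(=O)c1ccc(-c2cc[c:1]([C:7]#[N:9])cc2)cc1`. As drawn, from left to right, this step is a rearrangement of an isocyanide to a nitrile. The reactant, `[C-:7]#[N+:9][c:1]1ccc(-c2ccc(C(=O)OC)cc2)cc1`, consists of two benzene rings joined by a single carbon-carbon bond. One ring carries a methyl ester group para to that junction, and the other carries the isocyano group in the corresponding para position, at C1. C1 is a ring carbon with no hydrogen on it: its neighbours are two ring carbons and N9. N9 has two partners, C1 and C7, and bears a formal positive charge. C7 stands at the end of the group, tied to N9 by a triple bond, and bears a formal negative charge. The product, `COC(=O)c1ccc(-c2cc[c:1]([C:7]#[N:9])cc2)cc1`, is a nitrile, with a cyano group at C1 and the methyl ester group on the other ring. On this side C1-C7 is the new bond, and C1-N9 is lost. The atom attached to the ring at C1 is a carbon here, where the reactant has a nitrogen, and the two-atom group is attached through its other end. Neither C7 nor N9 bears a formal charge in the product. C7 has two partners, C1 and N9, with a triple bond to N9. N9 is the terminal atom, bonded to C7 alone. The energies are electronic, in the gas phase; both levels are run on one set of geometries, from B3LYP-D3(BJ)/def2-SVP; reaction energies are differences between the reactant and the product, each at its lowest located minimum. At B3LYP-D3(BJ)/def2-SVP this step's reaction energy is -19.3 kcal/mol; at B3LYP-D3(BJ)/def2-TZVP it is -21.0 kcal/mol: a shift of -1.7 kcal/mol. In this class, with 192 steps counted, the median shift is -1.6 kcal/mol and eight of ten fall between -1.7 kcal/mol and -1.3 kcal/mol; among those counted, this step lies at the lower end of that span. On a further step of the class, take 1.6 kcal/mol off the value at B3LYP-D3(BJ)/def2-SVP, and the result estimates its reaction energy at B3LYP-D3(BJ)/def2-TZVP, usually to within 0.3 kcal/mol, as far as that span reaches from the median; the margin tells how well the one level can stand in for the other in this class, not how accurate either is. This step by the rule: -19.3 kcal/mol less 1.6 kcal/mol comes to -20.9 kcal/mol, where B3LYP-D3(BJ)/def2-TZVP gives -21.0 kcal/mol; the difference, 0.1 kcal/mol, is inside the margin.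

How often such an estimate holds was counted on some computed cases of the class; for further cases it may hold less often.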